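Take the two partners as drawn. On one side stands `[CH2:6]=[N+:1]=[N-:3]`, a chain of three atoms: the methylene carbon C6, the central nitrogen N1 with its formal positive charge, and the terminal nitrogen N3 with its formal negative charge. On the other side stands `C[C:9]#[C:7]c1ccccc1F`, whose triple bond joins C7 to C9. What sits on those two carbons? C9 carries a methyl group, and C7 carries a phenyl ring with a fluorine on the ring carbon next to the point of attachment.

So what can happen? The two ends of the chain have to meet the two ends of the triple bond, and you can pair them in two ways. Path 1 pairs C6 with C9 and N3 with C7: `[CH2:6]=[N+:1]=[N-:3].C[C:9]#[C:7]c1ccccc1F>>C[C:9]1=[C:7](c2ccccc2F)[N:3]=[N:1][CH2:6]1`. Path 2 exchanges the partners, pairing C6 with C7 and N3 with C9: `[CH2:6]=[N+:1]=[N-:3].C[C:9]#[C:7]c1ccccc1F>>C[C:9]1=[C:7](c2ccccc2F)[CH2:6][N:1]=[N:3]1`. Two bonds form on each path, and each path closes a five-membered ring. Path 1 ends in `C[C:9]1=[C:7](c2ccccc2F)[N:3]=[N:1][CH2:6]1`, where the aryl-bearing C7 is bonded to N3 and the methyl-bearing C9 to the methylene carbon. Path 2 ends in `C[C:9]1=[C:7](c2ccccc2F)[CH2:6][N:1]=[N:3]1`, where the aryl-bearing C7 is bonded to the methylene carbon and the methyl-bearing C9 to N3. In both rings, C6-N1 drops to a single bond. What was the triple bond of the alkyne stands in each ring as a double bond.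

Which pairing would you bet on from the drawing alone? The forecaster reasoned that C6 would be the nucleophilic end of the dipole. It reasoned that C6 would reach for the alkyne carbon that was the more electrophilic and the less hemmed in. The aryl ring was expected to polarize the empty orbital of the triple bond toward C9, the carbon remote from the ring. The forecaster thought that the methyl group on C9 would be too weak a donor to reverse this. The wide aryl group on C7 should also repel the carbon end of the dipole more than the slim nitrogen end. The forecaster expected that path 1 would have the lower barrier.

Unless something else is named, an energy here is an electronic energy at ωB97M-V/def2-TZVP on geometries from B3LYP-D3(BJ)/def2-SVP in the gas phase and a barrier is counted from the separated molecules. On the two barriers, the blind forecast that path 1 would have the lower barrier does not hold: the barrier in electronic energy above the separated molecules at ωB97M-V/def2-TZVP//B3LYP-D3(BJ)/def2-SVP in the gas phase on path 2, 18.1 kcal/mol, and that on path 1, 18.5 kcal/mol, are about the same. How far apart are they? The barrier in electronic energy above the separated molecules at ωB97M-V/def2-TZVP//B3LYP-D3(BJ)/def2-SVP in the gas phase of path 1 and that of path 2 lie 0.4 kcal/mol apart, which counts as about the same. As for a ranking of the two, path 2 and path 1 lie too close to name a winner.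

Now turn to the far end of each path, the two ring products. For these two rings, the reaction energy in electronic energy between the separate, relaxed molecules of the two sides at ωB97M-V/def2-TZVP//B3LYP-D3(BJ)/def2-SVP in the gas phase on path 2, -56.1 kcal/mol, and that on path 1, -55.8 kcal/mol, are about the same.

Next, open up the transition states, each with its reacting atoms in a ring of five. Bond orders are Wiberg bond orders in the IAO basis and charges are IAO charges, at B3LYP-D3(BJ)/def2-SVP. Where do the two saddle points stand along their paths? The transition state is early in both paths. Do the two new bonds keep pace with each other? The synchronicity at the transition state of path 1, 0.73, is smaller than that at the transition state of path 2, 0.89. Several other features can be set aside at once: the two paths are about the same in the mean share of their change in bond order that the two forming bonds have made and the charge on C6, all at the transition state.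

What about the atoms where the pairing differs? Look at the terminal nitrogen: the charge on N3 at the transition state of path 1, -0.08 e, is more positive than that at the transition state of path 2, -0.11 e. On the two alkyne carbons, path 1 carries -0.09 e on C7 at the transition state of path 1 and -0.04 e on C9. Path 2 carries -0.09 e on C7 at the transition state of path 2 and -0.04 e on C9.

Finally, here is a second pair of barriers for you to set beside the pair you met above: the barrier in electronic energy above the separated molecules at B3LYP-D3(BJ)/def2-SVP in the gas phase on path 2, 14.8 kcal/mol, and that on path 1, 15.0 kcal/mol, are about the same.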